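The bond that turns in each of these molecules joins an azole ring to a dichlorophenyl ring. In compound P, `c1(Cl)cc[c:3](-[c:7]2c(c([n:8][n:4]2-[c:1]2[cH:5]cc(Cl)c[c:6]2Cl)-c2nnc(C(C)(C)C)o2)C(C)C)cc1`, that bond is N4-C1, and the azole is a pyrazole whose N4 carries the dichlorophenyl ring while its C7 carries a chlorophenyl ring. In compound Q, `N(C(c1[o:10][c:14]([c:16](n1)-[c:15]1ccc(Cl)cc1Cl)-[c:9]1[cH:12]cc(c[c:11]1Cl)Cl)=O)N1CCCCC1`, the bond is C14-C9, and the azole is an oxazole whose C14 carries one dichlorophenyl ring while its C16 carries a second one. The step, each time, is a biaryl-type turn through the plane. At both axes the neighbouring atoms follow one pattern, with a substituted and a bare atom on the azole side and a chlorine-bearing and a hydrogen-bearing carbon on the phenyl side. The difference lies on the azole side: the axis starts from a ring nitrogen in compound P and from a ring carbon in compound Q, and the bare neighbour is a nitrogen in the one and an oxygen in the other. OrbMol v2 (a neural network potential) yielded both geometries and energies.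

Next to the axis of compound P, C6 bears a chlorine, C5 bears a hydrogen, C7 bears an aryl ring and N8 is bare. In the flat form of compound P C7 lines up with C5, and N8 with C6. The angle between the two ring planes of compound P is about 70° in the first minimum, 0° at the saddle point and about 70° in the second minimum. Where C7 of compound P passes C5, the nearest approach is C3···H5 at 2.20 Å. Here C3 belongs to the chlorophenyl ring and H5 to the dichlorophenyl ring. A turn about C7-C3 of compound P comes with the motion. The potential approximates ωB97M-V with def2-TZVPD.

Around C14-C9 of compound Q, O10 is bare, C16 bears an aryl ring, C12 bears a hydrogen and C11 bears a chlorine. Going through the plane brings C16 of compound Q past C12 and O10 past C11. In the first minimum the twist about C14-C9 of compound Q is about 55°, at the transition state 4°, in the second minimum about 55°. Where C16 of compound Q passes C12, the nearest approach is C15···H12 at 2.39 Å. Here C15 belongs to the ring on C16 and H12 to the ring on C14. A turn about C16-C15 of compound Q comes with the motion.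

The scale is gas-phase electronic energy, from the starting form. The computation finds an 11.0 kcal/mol barrier for compound P and a 4.4 kcal/mol barrier for compound Q. A single starting conformer stands behind each barrier. Start and end carry the same bonds in each molecule, as two rotational forms of one drawing. The end minus the start of compound P is 0.0 kcal/mol, too little to call one the lower. The end minus the start of compound Q is 0.8 kcal/mol, too little to call one the lower. On paper each axis offers a second pairing, with C7 opposite C6 in compound P and C16 opposite C11 in compound Q. One transition state was located per molecule, and others may exist. The two barriers can now be set side by side. Compound Q passes over a barrier 6.6 kcal/mol lower than that of compound P. The pyrazole of compound P also carries an isopropyl group and an oxadiazole capped by a tert-butyl group, whereas the oxazole of compound Q carries a carboxamide leading to a piperidine nitrogen. These molecules differ in more than the groups next to the axis.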